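`CO[C:5]1=[CH:8]C[CH:3]=[CH:2]1.c1coc([CH:1]=[O:6])n1`

Let us begin with the ring of six atoms in which the bonds change: C8, C5, C2, C3, O6 and C1. The step as drawn is `CO[C:5]1=[CH:8]C[CH:3]=[CH:2]1.c1coc([CH:1]=[O:6])n1>>CO[C:5]1=[CH:2][C@@H:3]2C[C@H:8]1[C@@H:1](c1ncco1)[O:6]2`. As drawn, from left to right, this step is a hetero-Diels-Alder reaction of a diene with a heterodienophile.

Let us read the drawing slowly. In `CO[C:5]1=[CH:8]C[CH:3]=[CH:2]1` the methoxy group stands on C5, C5 is double-bonded to C8, C2 is double-bonded to C3, and a methylene joins C8 and C3. In `[O:6]=[CH:1]c1ncco1` the aldehyde carbon C1, double-bonded to O6, stands on the five-membered ring. Two bonds form, C8-C1 and C3-O6. C5-C2 rises to a double bond. C8-C5 drops to a single bond, C2-C3 drops to a single bond, and C1-O6 drops to a single bond. In the calculation, the transition state of this change is exo.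

So we stand before one saddle point and put our questions to it. How high is it? Which kind of energy are we quoting? What becomes of the number when we change the level on the same structures?

Unless the sentence names something else, read every energy as electronic energy at ωB97M-V/def2-TZVP on geometries from B3LYP-D3(BJ)/def2-SVP in the gas phase and every barrier as measured from the separated molecules. With that settled, the calculation gives a 13.7 kcal/mol barrier above the separated molecules, in electronic energy at ωB97M-V/def2-TZVP//B3LYP-D3(BJ)/def2-SVP in the gas phase.

Now we walk through the kinds of energy, one at a time, on this same saddle point. Our next stop is a 15.9 kcal/mol barrier above the separated molecules, in electronic energy with zero-point energy at ωB97M-V/def2-TZVP//B3LYP-D3(BJ)/def2-SVP in the gas phase. Then we come to a 15.2 kcal/mol barrier above the separated molecules, in enthalpy at ωB97M-V/def2-TZVP//B3LYP-D3(BJ)/def2-SVP in the gas phase. Free energy is the stop after that, and there the saddle point stands at a 29.0 kcal/mol barrier above the separated molecules, in free energy (harmonic, 1 atm) at ωB97M-V/def2-TZVP//B3LYP-D3(BJ)/def2-SVP in the gas phase. Giving the low modes their own treatment, we arrive at a 29.8 kcal/mol barrier above the separated molecules, in free energy (low modes after Grimme, 1 atm) at ωB97M-V/def2-TZVP//B3LYP-D3(BJ)/def2-SVP in the gas phase.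

One choice remains on this walk. A standard state for dissolved molecules is the reference concentration to which their free energies refer, counted in moles per litre. With that reference, our harmonic treatment gives a 27.1 kcal/mol barrier above the separated molecules, in free energy (harmonic, 1 M) at ωB97M-V/def2-TZVP//B3LYP-D3(BJ)/def2-SVP in the gas phase. The treatment with the low modes then gives a 27.9 kcal/mol barrier above the separated molecules, in free energy (low modes after Grimme, 1 M) at ωB97M-V/def2-TZVP//B3LYP-D3(BJ)/def2-SVP in the gas phase.

Now we hold the geometries still and change the method behind the energy. Going along the board, level after level on the same structures (the saddle point and the minima on both sides, from B3LYP-D3(BJ)/def2-SVP), the barrier in electronic energy above the separated molecules in the gas phase reads 11.6 kcal/mol at B3LYP-D3(BJ)/def2-SVP, 10.6 kcal/mol at B3LYP-D3(BJ)/6-31G(d), 15.5 kcal/mol at B3LYP-D3(BJ)/def2-TZVP, 12.7 kcal/mol at ωB97X-D/def2-SVP and 13.7 kcal/mol at ωB97M-V/def2-TZVP. We now set two of these against the level that produced the geometries. On the one side, in electronic energy in the gas phase, the change from B3LYP-D3(BJ)/def2-SVP to B3LYP-D3(BJ)/def2-TZVP//B3LYP-D3(BJ)/def2-SVP raises the barrier, counted from the separated molecules, by 3.9 kcal/mol. On the other side, in electronic energy in the gas phase, the change from B3LYP-D3(BJ)/def2-SVP to ωB97X-D/def2-SVP//B3LYP-D3(BJ)/def2-SVP raises the barrier, counted from the separated molecules, by 1.1 kcal/mol.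

That leaves the far end of the path, the product `COC1=C[C@@H]2C[C@H]1[C@@H](c1ncco1)O2`. The step has a reaction energy that comes to 2.0 kcal/mol between the minima at the two ends of the path, in electronic energy at B3LYP-D3(BJ)/def2-SVP in the gas phase. The step also has a reaction energy that comes to -4.2 kcal/mol between the minima at the two ends of the path, in electronic energy at ωB97M-V/def2-TZVP//B3LYP-D3(BJ)/def2-SVP in the gas phase.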